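In the reaction `c1cncc(/[CH:9]=[CH:6]/[CH2:5][S:8][C:3]#[N:4])c1>>c1cncc([C@H:9]([N:4]=[C:3]=[S:8])[CH:6]=[CH2:5])c1`, one bond has to form, N4-C9, and one has to break, S8-C5. As drawn, from left to right, this step is a [3,3]-sigmatropic rearrangement of an allylic cyanate or thiocyanate to an isocyanate or isothiocyanate.

What else has to change between the two drawn structures? In the three-carbon chain, C6-C9 drops to a single bond and C5-C6 rises to a double bond. The cyano group changes as well: C3-S8 rises to a double bond, and N4-C3 goes from triple to double. C3 keeps both of its neighbours, N4 and S8. The pyridine ring stands on C9 in both structures. In the product, C9 carries a hydrogen, that ring, N4 and C6, and it is drawn as a stereocentre.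

Which atoms take part? N4, C3, S8, C5, C6 and C9 are the reacting atoms, and at the saddle point they form a ring of six atoms.

Where do the geometries come from? The saddle point and the minima on both sides were optimised at B3LYP-D3(BJ)/def2-SVP, in gas phase. Every other level here is a single point on those geometries. From here on, unless the sentence names something else, read every energy as electronic energy at B3LYP-D3(BJ)/def2-SVP in the gas phase and every barrier as measured from the reactant at its lowest located minimum.

Three questions are open. What does each other level do to the barrier? How high is the barrier at each level? And what is the reaction energy at each?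

The first question begins with the dispersion term, in the basis set of the geometry's own level. At B3LYP-D3(BJ)/def2-SVP, in electronic energy, the D3(BJ) dispersion term lowers the barrier, counted from the reactant at its lowest located minimum, by 2.2 kcal/mol. Three further levels remain, each with a functional and a basis set of its own. Taking the first of them, in electronic energy in the gas phase, the change from B3LYP-D3(BJ)/def2-SVP to PBE0-D3(BJ)/def2-TZVP//B3LYP-D3(BJ)/def2-SVP raises the barrier, counted from the reactant at its lowest located minimum, by 4.6 kcal/mol. For the second, in electronic energy in the gas phase, the change from B3LYP-D3(BJ)/def2-SVP to M06-2X/6-31G(d)//B3LYP-D3(BJ)/def2-SVP raises the barrier, counted from the reactant at its lowest located minimum, by 7.0 kcal/mol. And for the third, in electronic energy in the gas phase, the change from B3LYP-D3(BJ)/def2-SVP to ωB97X-D/6-311+G(d,p)//B3LYP-D3(BJ)/def2-SVP raises the barrier, counted from the reactant at its lowest located minimum, by 7.1 kcal/mol.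

How high is the barrier itself, level by level, in the same order? The row opens with a barrier of 18.3 kcal/mol at B3LYP-D3(BJ)/def2-SVP in the gas phase, in electronic energy, above the reactant at its lowest located minimum. Next comes a barrier of 20.5 kcal/mol at B3LYP/def2-SVP//B3LYP-D3(BJ)/def2-SVP in the gas phase, in electronic energy, above the reactant at its lowest located minimum. The calculation then gives a barrier of 22.9 kcal/mol at PBE0-D3(BJ)/def2-TZVP//B3LYP-D3(BJ)/def2-SVP in the gas phase, in electronic energy, above the reactant at its lowest located minimum. After that stands a barrier of 25.3 kcal/mol at M06-2X/6-31G(d)//B3LYP-D3(BJ)/def2-SVP in the gas phase, in electronic energy, above the reactant at its lowest located minimum. The row closes with a barrier of 25.4 kcal/mol at ωB97X-D/6-311+G(d,p)//B3LYP-D3(BJ)/def2-SVP in the gas phase, in electronic energy, above the reactant at its lowest located minimum.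

What separates the two ends of the step, the thiocyanate and the isothiocyanate? Again the geometry's own level opens, with a reaction energy of -6.6 kcal/mol at B3LYP-D3(BJ)/def2-SVP in the gas phase, in electronic energy, between the reactant and the product, each at its lowest located minimum. Next stands a reaction energy of -5.8 kcal/mol at B3LYP/def2-SVP//B3LYP-D3(BJ)/def2-SVP in the gas phase, in electronic energy, between the reactant and the product, each at its lowest located minimum. The third value is a reaction energy of -3.0 kcal/mol at PBE0-D3(BJ)/def2-TZVP//B3LYP-D3(BJ)/def2-SVP in the gas phase, in electronic energy, between the reactant and the product, each at its lowest located minimum. The fourth is a reaction energy of -2.8 kcal/mol at M06-2X/6-31G(d)//B3LYP-D3(BJ)/def2-SVP in the gas phase, in electronic energy, between the reactant and the product, each at its lowest located minimum. The last single point gives a reaction energy of -3.9 kcal/mol at ωB97X-D/6-311+G(d,p)//B3LYP-D3(BJ)/def2-SVP in the gas phase, in electronic energy, between the reactant and the product, each at its lowest located minimum.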